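`CC(C)(C)[C:1]1=[CH:9][CH2:7][O:6][S@@:2](=O)[CH2:5]1>>CC(C)(C)[C:1]([CH:9]=[CH2:7])=[CH2:5].O=[S:2]=[O:6]` is the tert-butyl member, and `O=[S@@:2]1[CH2:5][CH:1]=[CH:9][CH2:7][O:6]1>>O=[S:2]=[O:6].[CH2:5]=[CH:1][CH:9]=[CH2:7]` is the hydrogen member. The two reactions shown share their class: either one, taken from left to right as drawn, is a retro-hetero-Diels-Alder loss of sulfur dioxide from a sultine to a diene.

Both members start from one molecule and end in two. In both, the left-hand side holds the same six-membered ring, closed through S2, C5, C1, C9, C7 and O6, with a C1-C9 double bond and a further oxygen on S2. The right-hand side of each holds a diene, an open chain of C5, C1, C9 and C7, and sulfur dioxide, which carries S2, O6 and that further oxygen. Two bonds are gone on the right-hand side: C5-S2 and C7-O6 break. C5-C1, C9-C7 and O6-S2, single on the left-hand side, each rises to a double bond, and C1-C9 drops to a single bond. The one change from member to member is the group on C1: a tert-butyl group in the tert-butyl member, a hydrogen atom in the hydrogen member. C1 is itself an atom whose bonds change, and the group stands on it on both sides. On the left-hand side, C1 is joined to C5 and C9, C7 and S2 lie one atom further off, and O6 stands opposite C1 in the ring. On the right-hand side, C1 is an inner carbon of the diene.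

Neither the level nor the medium changes: each number is a reaction energy at B3LYP-D3(BJ)/def2-SVP in the gas phase; reaction energies are ranked with their signs, the more negative being the lower, and not ranked at 1.0 kcal/mol or less apart; the structures of reactants and products were optimised once, at B3LYP-D3(BJ)/def2-SVP, and their harmonic frequencies come from that level too; one definition serves both members: right-hand side less left-hand side, taken between the separate, relaxed molecules of the two sides; the conditions behind a free energy are an ideal gas at 1 atm for each molecule, and 298.15 K; two product molecules have more free motion than the one reactant had, and only the free energy counts that gain of entropy. In electronic energy, 19.4 kcal/mol is computed as the reaction energy of the tert-butyl member, 14.4 kcal/mol as that of the hydrogen member; the difference comes to 5.0 kcal/mol, and the lower value belongs to the hydrogen member. The tert-butyl member has a reaction energy of 2.9 kcal/mol in free energy, the hydrogen member one of -1.6 kcal/mol, so that the hydrogen member lies 4.5 kcal/mol lower. The hydrogen member's reaction energy less the tert-butyl member's equals the energy of an exchange on paper, in which the hydrogen member's reaction runs forwards and the tert-butyl member's backwards. The step from electronic energy to free energy changes the reaction energy of the tert-butyl member by -16.5 kcal/mol and that of the hydrogen member by -16.0 kcal/mol; the difference between the two changes by 0.5 kcal/mol, from -5.0 kcal/mol to -4.5 kcal/mol. From 221 reactions of this class 240 pairs were formed and counted: a pair's difference changes by a median of 0.4 kcal/mol, against 16.3 kcal/mol for a reaction energy alone, both as sizes; in eight pairs out of ten the change is 0.7 kcal/mol or less; a lower member is named in electronic energy in 132 pairs; in free energy that member stays lower in 121, gives way in none, and the call is too close in 11; that count includes this pair. If the pair is a new one of this class, take the difference in free energy to be its value in electronic energy: within 0.7 kcal/mol of that value eight times out of ten; the ranking is kept in 121 of 132 ranked pairs; one reaction energy alone shifts by 16.3 kcal/mol in the median, at least double the 0.4 kcal/mol of a difference; what is measured is the change of the kind of energy, not the error of the harmonic treatment. Held against that rule, this pair's difference changes by 0.5 kcal/mol, within the rule's 0.7 kcal/mol; and the hydrogen member keeps the lower reaction energy from electronic energy to free energy.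

How often such an estimate holds was counted on some computed cases of the class; for further cases it may hold less often.

A basis as small as def2-SVP describes oxidised sulfur poorly. B3LYP-D3(BJ)/def2-SVP puts the electronic reaction energies too high: on the same geometries ωB97M-V/def2-TZVP gives +12.4 kcal/mol for the tert-butyl member and +8.8 kcal/mol for the hydrogen member. In free energy that makes -4.1 kcal/mol for the tert-butyl member, which is downhill, not uphill.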